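In `Cc1ccc([C:8](=[O:3])[CH:10]=[C:4]=[O:1])cc1` a para-tolyl group sits on the ketone carbon C8, which carries O3 as its carbonyl oxygen. C8 is also bonded to C10, a carbon bearing one hydrogen. C10 is doubly bonded to C4, and C4 is doubly bonded to O1, so C4 is the central carbon of the ketene unit and carries neither a hydrogen nor a further carbon group. In `C[CH:7]=[O:9]` the carbonyl carbon C7 bears a methyl group and a hydrogen and is doubly bonded to O9. The product is drawn as `Cc1ccc([C:8]2=[CH:10][C:4](=[O:1])[O:9][C@H:7](C)[O:3]2)cc1`. The step drawn here, read from left to right, is a [4+2] cycloaddition of an alpha-oxoketene with a carbonyl compound to a 1,3-dioxin-4-one. The four-atom unit of the ketene molecule is O3, C8, C10 and C4; the two-atom unit of the aldehyde is C7 and O9. Two bonds form, both between the two molecules: O3-C7 joins the ketone oxygen to the aldehyde carbon, and C4-O9 joins the ketene carbon to the aldehyde oxygen. Within the four-atom unit, O3-C8 drops to a single bond, C8-C10 rises to a double bond and C10-C4 drops to a single bond. In the aldehyde unit, C7-O9 drops to a single bond. O1 is drawn doubly bonded to C4 on both sides of the arrow. What is new is a six-membered ring of O3, C8, C10, C4, O9 and C7. In it C4 is the carbonyl carbon of a cyclic ester, C8 keeps the para-tolyl group, and C7 is a stereocentre that bears the methyl group and a hydrogen and stands between the ring oxygens O3 and O9. Gas phase, electronic energies, barriers from the complex of the two partners; the geometries come from B3LYP-D3(BJ)/def2-SVP. Counted from the separated molecules this step's barrier at B3LYP-D3(BJ)/def2-SVP is negative, -2.7 kcal/mol: the two first bind to a complex 7.6 kcal/mol below them, and the saddle point still lies below where they started; so the barriers here count from that complex. The depth of the complex is no sharp number here: in a double-zeta basis close partners borrow each other's basis functions, and that lowers both the complex and the transition state by a few kcal/mol against the separated molecules. At B3LYP-D3(BJ)/def2-SVP this step's barrier is 4.9 kcal/mol, at ωB97M-V/def2-TZVP 8.2 kcal/mol: a move by +3.3 kcal/mol. The 248 steps of its class computed alike show +3.2 kcal/mol in the median for that change, eight of ten between +2.1 kcal/mol and +3.8 kcal/mol: this step lies inside that span. In eight of ten or more of these steps the class's median, added to the barrier at B3LYP-D3(BJ)/def2-SVP, gave the barrier at ωB97M-V/def2-TZVP to within 1.1 kcal/mol: on a next step of the class computed alike allow for that much. For this step the sum is 8.1 kcal/mol and the barrier at ωB97M-V/def2-TZVP 8.2 kcal/mol: 0.1 kcal/mol apart, within the allowance; without the median added the miss is 3.3 kcal/mol; this step is itself among the 248 steps counted.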